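`CC(=O)[C:2]#[N+:5][O-:6].C[C:7]#[C:3]C=O`

Start with the bonds, as you always do. C2-C3 forms and O6-C7 forms; these are the two new bonds that join `CC(=O)[C:2]#[N+:5][O-:6]` to `C[C:7]#[C:3]C=O`. What do you read off the drawings? C2, N5 and O6 stand in a row in one molecule, with an acetyl group on C2. C3 and C7 are the two alkyne carbons of the other, with the aldehyde group on C3 and a methyl group on C7. The product `CC(=O)[c:2]1[n:5][o:6][c:7](C)[c:3]1C=O` holds all five labelled atoms in one ring. At the saddle point the reacting atoms form a ring of five atoms.

Now to the energies, and you need a convention for them: the level is B3LYP-D3(BJ)/def2-SVP in the gas phase and the energies are given in electronic energy, unless something else is named; a barrier is counted from the separated molecules. The saddle point and the minima on both sides were optimised there, and every other level named below is a single point on those structures.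

How high is the barrier at the geometry's own level? The calculation finds a barrier of 7.4 kcal/mol in electronic energy above the separated molecules at B3LYP-D3(BJ)/def2-SVP in the gas phase. And what does the ring closure release? The answer is a reaction energy of -88.5 kcal/mol in electronic energy between the separate, relaxed molecules of the two sides at B3LYP-D3(BJ)/def2-SVP in the gas phase.

How far does the number differ from one level to another? Take the nearest name to begin with, where the calculation has a barrier of 13.7 kcal/mol in electronic energy above the separated molecules at B3LYP/def2-SVP//B3LYP-D3(BJ)/def2-SVP in the gas phase. Set against the home value, going from B3LYP-D3(BJ)/def2-SVP to B3LYP/def2-SVP//B3LYP-D3(BJ)/def2-SVP, in electronic energy in the gas phase, raises the barrier, counted from the separated molecules, by 6.3 kcal/mol.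

What about the other basis set? There you get a barrier of 9.6 kcal/mol in electronic energy above the separated molecules at B3LYP-D3(BJ)/def2-TZVP//B3LYP-D3(BJ)/def2-SVP in the gas phase. As for the shift, going from B3LYP-D3(BJ)/def2-SVP to B3LYP-D3(BJ)/def2-TZVP//B3LYP-D3(BJ)/def2-SVP, in electronic energy in the gas phase, raises the barrier, counted from the separated molecules, by 2.2 kcal/mol. The same single points yield a reaction energy of -81.3 kcal/mol in electronic energy between the separate, relaxed molecules of the two sides at B3LYP-D3(BJ)/def2-TZVP//B3LYP-D3(BJ)/def2-SVP in the gas phase.

Next on your list is a level with another name, for which going from B3LYP-D3(BJ)/def2-SVP to PBE0-D3(BJ)/def2-SVP//B3LYP-D3(BJ)/def2-SVP, in electronic energy in the gas phase, moves the barrier, counted from the separated molecules, by 0.6 kcal/mol, which counts as about the same.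

One level remains, and its single points come out as a barrier of 10.3 kcal/mol in electronic energy above the separated molecules at M06-2X/6-31G(d)//B3LYP-D3(BJ)/def2-SVP in the gas phase. For this one, going from B3LYP-D3(BJ)/def2-SVP to M06-2X/6-31G(d)//B3LYP-D3(BJ)/def2-SVP, in electronic energy in the gas phase, raises the barrier, counted from the separated molecules, by 2.9 kcal/mol. Outside that comparison, ωB97M-V/def2-TZVP, which benchmarks usually find more accurate, gives this step a reaction energy of -92.2 kcal/mol on the same geometries.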